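`Clc1ccc([C:1](/[CH:10]=[CH:6]\[CH:11]=[CH2:3])=[CH:5]/[CH:8]=[CH2:4])cc1`

Notes to self on what "the barrier" of one saddle point means. Start with the structure. The chain has two methylene ends, C3 and C4, and these are the atoms that have to bond. Neither end carries a substituent. The chlorophenyl group sits on C1, an inner carbon of the chain; C5 is its neighbour on the way to C4, and C10 its neighbour on the way to C3.

The step as drawn: `Clc1ccc([C:1](/[CH:10]=[CH:6]\[CH:11]=[CH2:3])=[CH:5]/[CH:8]=[CH2:4])cc1>>Clc1ccc([C:1]2=[CH:10]/[CH:6]=[CH:11]\[CH2:3][CH2:4]/[CH:8]=[CH:5]\2)cc1`

Four double bonds alternate with single bonds along the open chain. C3-C4 forms. C3-C11, C6-C10, C1-C5 and C8-C4 drop to a single bond; C11-C6, C10-C1 and C5-C8 rise to a double bond. The ring of the product has eight atoms.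

What do I need to pin down? How high is the barrier? How far does the number move from one kind of energy to the next? From which minimum does the count start?

As drawn, from left to right, this step is an 8 pi electrocyclic ring closure of an octatetraene. The barrier is counted from the lowest conformer of the tetraene; the reactant end of the computed path is a coiled form of the chain that lies above that conformer, so a height counted from that end is smaller and is not the barrier of the reaction.

Here the level is ωB97M-V/def2-TZVP//B3LYP-D3(BJ)/def2-SVP in the gas phase, energies are told in electronic energy and a barrier is measured from the reactant at its lowest located minimum, save where something else is named. Start with the bare number: the saddle point of this step has a barrier that comes to 16.7 kcal/mol above the reactant at its lowest located minimum, in electronic energy at ωB97M-V/def2-TZVP//B3LYP-D3(BJ)/def2-SVP in the gas phase. Next on the ladder stands a barrier that comes to 17.4 kcal/mol above the reactant at its lowest located minimum, in electronic energy with zero-point energy at ωB97M-V/def2-TZVP//B3LYP-D3(BJ)/def2-SVP in the gas phase.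

The enthalpy of activation is the difference in enthalpy between the saddle point and the reactant: electronic energy plus zero-point energy plus the thermal and pressure-volume terms. For this step the calculation finds a barrier that comes to 16.4 kcal/mol above the reactant at its lowest located minimum, in enthalpy at ωB97M-V/def2-TZVP//B3LYP-D3(BJ)/def2-SVP in the gas phase.

Free energy comes next, and in its harmonic form the step has a barrier that comes to 19.1 kcal/mol above the reactant at its lowest located minimum, in free energy (harmonic, 1 atm) at ωB97M-V/def2-TZVP//B3LYP-D3(BJ)/def2-SVP in the gas phase. Treating the low modes differently brings a barrier that comes to 18.6 kcal/mol above the reactant at its lowest located minimum, in free energy (low modes after Grimme, 1 atm) at ωB97M-V/def2-TZVP//B3LYP-D3(BJ)/def2-SVP in the gas phase. The standard state is the last thing to vary. The harmonic treatment there has a barrier that comes to 19.1 kcal/mol above the reactant at its lowest located minimum, in free energy (harmonic, 1 M) at ωB97M-V/def2-TZVP//B3LYP-D3(BJ)/def2-SVP in the gas phase. The other treatment gives a barrier that comes to 18.6 kcal/mol above the reactant at its lowest located minimum, in free energy (low modes after Grimme, 1 M) at ωB97M-V/def2-TZVP//B3LYP-D3(BJ)/def2-SVP in the gas phase.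

From where else can the count start? The minimum at the reactant end of the path is a starting point of its own, and the same saddle point has a barrier that comes to 8.1 kcal/mol above the minimum at the reactant end of the path, in electronic energy at ωB97M-V/def2-TZVP//B3LYP-D3(BJ)/def2-SVP in the gas phase.

Now, where does the step lead? The step ends with a reaction energy that comes to -25.0 kcal/mol between the minima at the two ends of the path, in electronic energy at ωB97M-V/def2-TZVP//B3LYP-D3(BJ)/def2-SVP in the gas phase. Its companion value is a reaction energy that comes to -23.2 kcal/mol between the minima at the two ends of the path, in electronic energy at B3LYP-D3(BJ)/def2-SVP in the gas phase.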